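Two molecules stand on the left of `[CH:2]#[N+:9][CH2-:4].c1ccc([C:5]#[CH:3])nc1>>c1ccc([C:5]2=[CH:3][CH:2]=[N:9][CH2:4]2)nc1`. In `[CH:2]#[N+:9][CH2-:4]`, N9 sits in the middle of a chain of three heavy atoms: C2 at one end carries a single hydrogen and is joined to N9 by a triple bond, while C4 at the other end is a methylene carbon with a formal negative charge, next to the formal positive charge on N9. In `[CH:3]#[C:5]c1ccccn1`, C3 and C5 are the two carbons of a triple bond. C3 carries a hydrogen, and C5 carries a pyridine ring, attached through the ring carbon next to the ring nitrogen.

What has been joined on the right? The new bonds are C2-C3 and C4-C5, and both C3-C5 and C2-N9 are drawn double there. The pyridine ring stays on C5. The product holds a five-membered ring beside the pyridine ring.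

The step drawn here, read from left to right, is a 1,3-dipolar cycloaddition of a nitrile ylide to an alkyne.

At which level was the saddle point found? The saddle point and the minima on both sides were optimised at B3LYP-D3(BJ)/def2-SVP in gas phase, and each other level below is a single point on those geometries. How high is the barrier at that level, and what do the other levels give for this one saddle point?

For the energies ahead, unless something else is named, barriers are counted from the separated molecules and given in electronic energy, in the gas phase, at B3LYP-D3(BJ)/def2-SVP. The calculation finds a barrier that comes to 3.2 kcal/mol in electronic energy above the separated molecules at B3LYP-D3(BJ)/def2-SVP in the gas phase. For the two sides of the step it yields a -97.3 kcal/mol reaction energy in electronic energy between the separate, relaxed molecules of the two sides at B3LYP-D3(BJ)/def2-SVP in the gas phase.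

What does B3LYP/def2-SVP give on these geometries? Here the step shows a barrier that comes to 8.9 kcal/mol in electronic energy above the separated molecules at B3LYP/def2-SVP//B3LYP-D3(BJ)/def2-SVP in the gas phase. The two sides come out with a -91.5 kcal/mol reaction energy in electronic energy between the separate, relaxed molecules of the two sides at B3LYP/def2-SVP//B3LYP-D3(BJ)/def2-SVP in the gas phase. At B3LYP-D3(BJ)/def2-SVP, in electronic energy, the D3(BJ) dispersion term lowers the barrier, counted from the separated molecules, by 5.7 kcal/mol.

Now the basis set: what does B3LYP-D3(BJ)/6-31G(d) give? The saddle point carries a barrier that comes to 2.1 kcal/mol in electronic energy above the separated molecules at B3LYP-D3(BJ)/6-31G(d)//B3LYP-D3(BJ)/def2-SVP in the gas phase. The two sides show a -100.7 kcal/mol reaction energy in electronic energy between the separate, relaxed molecules of the two sides at B3LYP-D3(BJ)/6-31G(d)//B3LYP-D3(BJ)/def2-SVP in the gas phase. Going from B3LYP-D3(BJ)/def2-SVP to B3LYP-D3(BJ)/6-31G(d)//B3LYP-D3(BJ)/def2-SVP, in electronic energy in the gas phase, lowers the barrier, counted from the separated molecules, by 1.1 kcal/mol.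

Two further levels remain, M06-2X/def2-TZVP and ωB97M-V/def2-TZVP. What does the former give? The step comes out with a barrier that comes to 6.4 kcal/mol in electronic energy above the separated molecules at M06-2X/def2-TZVP//B3LYP-D3(BJ)/def2-SVP in the gas phase. The two sides have a -95.1 kcal/mol reaction energy in electronic energy between the separate, relaxed molecules of the two sides at M06-2X/def2-TZVP//B3LYP-D3(BJ)/def2-SVP in the gas phase. Going from B3LYP-D3(BJ)/def2-SVP to M06-2X/def2-TZVP//B3LYP-D3(BJ)/def2-SVP, in electronic energy in the gas phase, raises the barrier, counted from the separated molecules, by 3.2 kcal/mol.

And the latter? The calculation returns a barrier that comes to 6.3 kcal/mol in electronic energy above the separated molecules at ωB97M-V/def2-TZVP//B3LYP-D3(BJ)/def2-SVP in the gas phase. The two sides show a -99.1 kcal/mol reaction energy in electronic energy between the separate, relaxed molecules of the two sides at ωB97M-V/def2-TZVP//B3LYP-D3(BJ)/def2-SVP in the gas phase. Going from B3LYP-D3(BJ)/def2-SVP to ωB97M-V/def2-TZVP//B3LYP-D3(BJ)/def2-SVP, in electronic energy in the gas phase, raises the barrier, counted from the separated molecules, by 3.1 kcal/mol.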